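`C[C@H:7]1[CH:9]=[C:2](F)[CH2:6][O:1][C:4]1=O`

As drawn, no new bond forms in this step: C7-C4 breaks and C6-O1 breaks. In the same step, C7-C9 rises to a double bond, C2-C6 rises to a double bond, O1-C4 rises to a double bond, and C9-C2 drops to a single bond. The starting material `C[C@H:7]1[CH:9]=[C:2](F)[CH2:6][O:1][C:4]1=O` is a six-membered ring with one ring oxygen. Going round it, the atoms run C7, C9, C2, C6, O1, C4. The methyl group stands on C7, the fluorine on C2, and the carbonyl oxygen on C4. Two molecules leave the ring opening: the diene `C=C(F)/C=C\C` and carbon dioxide `O=C=O`.

As drawn, from left to right, this step is a retro-hetero-Diels-Alder loss of carbon dioxide from a 3,6-dihydro-2-pyranone to a diene.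

When a colleague hands me a barrier for a step like this, I want to know what sort of number I am holding. How high is the saddle point between this ring and its two products? What happens to that height when the kind of energy changes? Which figure goes in my notebook?

For the starting figure, the level is ωB97M-V/def2-TZVP//B3LYP-D3(BJ)/def2-SVP in the gas phase and the energies are given in electronic energy, unless something else is named; a barrier is counted from the reactant at its lowest located minimum. The calculation places the saddle point at a 52.8 kcal/mol barrier in electronic energy above the reactant at its lowest located minimum at ωB97M-V/def2-TZVP//B3LYP-D3(BJ)/def2-SVP in the gas phase. That figure treats the nuclei as standing still.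

Zero-point energy is the vibrational energy a molecule keeps even in its lowest state. Counting that vibration at both ends of the climb, the computed figure becomes a 50.1 kcal/mol barrier in electronic energy with zero-point energy above the reactant at its lowest located minimum at ωB97M-V/def2-TZVP//B3LYP-D3(BJ)/def2-SVP in the gas phase.

Enthalpy is the next rung on the ladder, and there the saddle point carries a 50.3 kcal/mol barrier in enthalpy above the reactant at its lowest located minimum at ωB97M-V/def2-TZVP//B3LYP-D3(BJ)/def2-SVP in the gas phase.

Free energy is what I plan around, and its basic version comes out as a 50.9 kcal/mol barrier in free energy (harmonic, 1 atm) above the reactant at its lowest located minimum at ωB97M-V/def2-TZVP//B3LYP-D3(BJ)/def2-SVP in the gas phase. The treatment of the low modes is the next choice to make, and the alternative treatment brings a 50.3 kcal/mol barrier in free energy (low modes after Grimme, 1 atm) above the reactant at its lowest located minimum at ωB97M-V/def2-TZVP//B3LYP-D3(BJ)/def2-SVP in the gas phase.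

The standard state is the last setting on this list, and it has to be read for both treatments of the low modes. One version is a 50.9 kcal/mol barrier in free energy (harmonic, 1 M) above the reactant at its lowest located minimum at ωB97M-V/def2-TZVP//B3LYP-D3(BJ)/def2-SVP in the gas phase. The other version is a 50.3 kcal/mol barrier in free energy (low modes after Grimme, 1 M) above the reactant at its lowest located minimum at ωB97M-V/def2-TZVP//B3LYP-D3(BJ)/def2-SVP in the gas phase.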